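The bonds we have to account for are labelled in this scheme: `CC[CH:7]=[N+:2]=[N-:1].CN(C)C(=O)C[C:3]#[CH:6]>>CC[C@H:7]1[N:2]=[N:1][CH:6]=[C:3]1CC(=O)N(C)C`. C7-C3 forms and N1-C6 forms, and these two new bonds close a five-membered ring of C7, N2, N1, C6 and C3. C7-N2 drops to a single bond, and C3-C6 drops to a double bond. C7 carries the ethyl group, C3 carries the methylene linked to the dimethylamide group, and C6 carries a hydrogen. As drawn, from left to right, this step is a 1,3-dipolar cycloaddition of a diazo compound to an alkyne.

We stand at the board with one saddle point and several numbers we may call its barrier. Which kind of energy do we mean? How far does the number move when the method changes on the same geometries? And what does a continuum medium do to it?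

We need a convention before we write anything down: unless something else is named, an energy here is an electronic energy at ωB97M-V/def2-TZVP on geometries from B3LYP-D3(BJ)/def2-SVP in the gas phase and a barrier is counted from the separated molecules. For our saddle point the calculation finds a barrier that comes to 13.6 kcal/mol in electronic energy above the separated molecules at ωB97M-V/def2-TZVP//B3LYP-D3(BJ)/def2-SVP in the gas phase.

Now we walk through the kinds of energy, starting from that bare value. With the zero-point term we write a barrier that comes to 15.1 kcal/mol in electronic energy with zero-point energy above the separated molecules at ωB97M-V/def2-TZVP//B3LYP-D3(BJ)/def2-SVP in the gas phase. Enthalpy is the next line on the board, with a barrier that comes to 14.4 kcal/mol in enthalpy above the separated molecules at ωB97M-V/def2-TZVP//B3LYP-D3(BJ)/def2-SVP in the gas phase. The free energy of activation is the Gibbs energy of the saddle point minus that of the starting molecules, the quantity that enters a rate constant. Our first entry of that kind is a barrier that comes to 28.1 kcal/mol in free energy (harmonic, 1 atm) above the separated molecules at ωB97M-V/def2-TZVP//B3LYP-D3(BJ)/def2-SVP in the gas phase. Changing the handling of the low modes, we write a barrier that comes to 28.6 kcal/mol in free energy (low modes after Grimme, 1 atm) above the separated molecules at ωB97M-V/def2-TZVP//B3LYP-D3(BJ)/def2-SVP in the gas phase. The standard state comes next, and the harmonic treatment gives a barrier that comes to 26.2 kcal/mol in free energy (harmonic, 1 M) above the separated molecules at ωB97M-V/def2-TZVP//B3LYP-D3(BJ)/def2-SVP in the gas phase. The other treatment of the low modes, on that same standard state, gives a barrier that comes to 26.7 kcal/mol in free energy (low modes after Grimme, 1 M) above the separated molecules at ωB97M-V/def2-TZVP//B3LYP-D3(BJ)/def2-SVP in the gas phase.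

Now we hold the geometries still and change only the method. Keeping the structures of the saddle point and of the minima on both sides as B3LYP-D3(BJ)/def2-SVP gave them, the barrier in electronic energy above the separated molecules in the gas phase is 9.2 kcal/mol at B3LYP-D3(BJ)/def2-SVP, 7.9 kcal/mol at B3LYP-D3(BJ)/6-31G(d), 13.8 kcal/mol at ωB97X-D/6-311+G(d,p), 12.2 kcal/mol at ωB97X-D/def2-SVP and 13.6 kcal/mol at ωB97M-V/def2-TZVP. We mark the shifts beside those entries. From B3LYP-D3(BJ)/def2-SVP to B3LYP-D3(BJ)/6-31G(d)//B3LYP-D3(BJ)/def2-SVP the barrier, counted from the separated molecules, falls by 1.3 kcal/mol; both barriers are in electronic energy in the gas phase. Next on the board, from B3LYP-D3(BJ)/def2-SVP to ωB97X-D/def2-SVP//B3LYP-D3(BJ)/def2-SVP the barrier, counted from the separated molecules, rises by 3.0 kcal/mol; both barriers are in electronic energy in the gas phase. The third mark goes here: from B3LYP-D3(BJ)/def2-SVP to ωB97X-D/6-311+G(d,p)//B3LYP-D3(BJ)/def2-SVP the barrier, counted from the separated molecules, rises by 4.6 kcal/mol; both barriers are in electronic energy in the gas phase.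

Last comes the medium, with a continuum placed around the molecules. Going from the gas phase to a conductor-like polarizable continuum model of toluene at B3LYP-D3(BJ)/def2-SVP, in electronic energy, raises the barrier, counted from the separated molecules, by 1.4 kcal/mol. Beside it, going from the gas phase to the SMD (solvation model based on density) continuum model of toluene at B3LYP-D3(BJ)/def2-SVP, in electronic energy, raises the barrier, counted from the separated molecules, by 1.4 kcal/mol. For the second solvent, going from the gas phase to a conductor-like polarizable continuum model of acetonitrile at B3LYP-D3(BJ)/def2-SVP, in electronic energy, raises the barrier, counted from the separated molecules, by 2.6 kcal/mol. Beside that, going from the gas phase to the SMD (solvation model based on density) continuum model of acetonitrile at B3LYP-D3(BJ)/def2-SVP, in electronic energy, raises the barrier, counted from the separated molecules, by 2.3 kcal/mol.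

Where does the step lead? It leads to the ring in `CC[C@H]1N=NC=C1CC(=O)N(C)C`. The method of the geometries shows a reaction energy that comes to -48.8 kcal/mol in electronic energy between the minima at the two ends of the path at B3LYP-D3(BJ)/def2-SVP in the gas phase. Our reference method shows a reaction energy that comes to -52.6 kcal/mol in electronic energy between the minima at the two ends of the path at ωB97M-V/def2-TZVP//B3LYP-D3(BJ)/def2-SVP in the gas phase.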